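`[CH:9]#[N+:5][O-:2].C1C[C:3](=[O:4])C1>>C1C[C:3]2(C1)[O:2][N:5]=[CH:9][O:4]2`

`FC(F)(F)[C:9]#[N+:5][O-:2].C1C[C:3](=[O:4])C1>>FC(F)(F)[C:9]1=[N:5][O:2][C:3]2(CCC2)[O:4]1`

Each of the two reactions drawn here, read from left to right, is a 1,3-dipolar cycloaddition of a nitrile oxide to a carbonyl group.

The single change between the two structures stands on C9: the hydrogen member carries a hydrogen atom there, and the trifluoromethyl member carries a trifluoromethyl group, bound through its own carbon. All other atoms of the two drawings correspond. Each member starts from a three-atom chain of C9, N5 and O2, with a triple bond between C9 and N5, a formal positive charge on N5 and a formal negative charge on O2. The partner in each member is cyclobutanone, a four-membered carbon ring in which C3 holds a double bond to O4. Two bonds form in both members, C9-O4 and O2-C3, and as drawn no bond breaks. C9-N5 drops to a double bond, O4-C3 drops to a single bond, and the formal charges on N5 and O2 are gone from the drawn products. The varied group therefore sits directly on a reacting atom, one that gains a bond. Each product is a spiro compound: a five-membered ring of C9, N5, O2, C3 and O4 shares C3 with the intact cyclobutane ring, and C3 now holds both O2 and O4.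

Gaps of 1.0 kcal/mol or less are left uncalled; all barriers here come from one level, B3LYP-D3(BJ)/def2-SVP, in the gas phase; for either member a barrier is the height above the separated molecules; both kinds of energy are computed on one set of geometries, optimised at B3LYP-D3(BJ)/def2-SVP, with the harmonic frequencies from there; for the free energies every molecule counts as an ideal gas at 1 atm and 298.15 K; from two separated molecules a barrier in free energy also counts the free motion that is lost when the two move as one at the saddle point, which the electronic energy leaves out. The hydrogen member comes to a barrier of 14.4 kcal/mol in electronic energy, the trifluoromethyl member to one of 12.9 kcal/mol, a gap of 1.5 kcal/mol with the trifluoromethyl member as the lower. In free energy, the hydrogen member has a barrier of 27.9 kcal/mol and the trifluoromethyl member one of 26.7 kcal/mol: the two lie 1.2 kcal/mol apart, and the trifluoromethyl member has the lower barrier. From electronic energy to free energy the hydrogen member's barrier moves by +13.5 kcal/mol and the trifluoromethyl member's by +13.8 kcal/mol; with its sign, as the trifluoromethyl member's barrier less the hydrogen member's, the gap reads -1.5 kcal/mol and then -1.2 kcal/mol: a move of 0.3 kcal/mol. With 38 pairs of 39 reactions of this class counted, a gap moves by 0.6 kcal/mol in the median where a barrier moves by 13.4 kcal/mol (sizes alone), and by 1.4 kcal/mol or less in eight pairs of ten; 33 of the pairs have a gap that is called in electronic energy: in free energy the order is kept in 28 of these, turned round in none and too close to call in 5; this pair is among those counted. As for a further pair of this class, the estimate of the gap in free energy is the gap in electronic energy, to within 1.4 kcal/mol in eight cases of ten; the barriers themselves move at least twice as far: 13.4 kcal/mol in the median against 0.6 kcal/mol; none of these numbers says how accurate the harmonic treatment is. Worked on this pair: a move of 0.3 kcal/mol, within the allowance of 1.4 kcal/mol; the trifluoromethyl member has the lower barrier in electronic energy and in free energy alike: the order holds.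

How often such an estimate holds was counted on some computed cases of the class; for further cases it may hold less often.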